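`C=[C:1]=[N:5][C:4](N)=[C:2](C)C`

A: One bond has to be made: C2-C1 forms. As drawn, nothing breaks. C4-C2 drops to a single bond, C4-N5 rises to a double bond, and N5-C1 drops to a single bond.

B: Show me the open chain.

A: It is `C=[C:1]=[N:5][C:4](N)=[C:2](C)C`. C1 is the middle carbon of the cumulated unit and carries a terminal methylene group on its other side. C2 bears two methyl groups, and C4 bears the amino group.

B: And the chain runs C1, N5, C4, C2, so joining its two ends closes a ring.

A: Yes, the product is `C=[C:1]1[N:5]=[C:4](N)[C:2]1(C)C`. The methylene group stays outside that ring, attached to C1.

B: What do the reacting atoms look like at the saddle point?

A: There C1, N5, C4 and C2 form a ring of four atoms. The saddle point and the minima on both sides were optimised at B3LYP-D3(BJ)/def2-SVP; every other level is a single point on those structures.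

B: Then two questions. How high is the climb to that saddle point, and what does the closure give back? State your convention before any energy.

A: Here it is: what follows is electronic energy at B3LYP-D3(BJ)/def2-SVP in the gas phase wherever nothing else is named, with each barrier counted from the minimum at the reactant end of the path. For the climb, the calculation finds a 29.7 kcal/mol barrier in electronic energy above the minimum at the reactant end of the path at B3LYP-D3(BJ)/def2-SVP in the gas phase. The closure comes with a -10.8 kcal/mol reaction energy in electronic energy between the minima at the two ends of the path at B3LYP-D3(BJ)/def2-SVP in the gas phase.

B: Now keep the basis set and leave the dispersion term out.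

A: That single point yields a 30.3 kcal/mol barrier in electronic energy above the minimum at the reactant end of the path at B3LYP/def2-SVP//B3LYP-D3(BJ)/def2-SVP in the gas phase. As for the shift, set against B3LYP-D3(BJ)/def2-SVP, B3LYP/def2-SVP//B3LYP-D3(BJ)/def2-SVP moves the barrier, counted from the minimum at the reactant end of the path, by 0.5 kcal/mol, which counts as about the same, both in electronic energy in the gas phase. Its value for the closure is a -10.7 kcal/mol reaction energy in electronic energy between the minima at the two ends of the path at B3LYP/def2-SVP//B3LYP-D3(BJ)/def2-SVP in the gas phase.

B: And the remaining level, which differs in functional and in basis set alike?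

A: It puts the closure at a -15.4 kcal/mol reaction energy in electronic energy between the minima at the two ends of the path at ωB97M-V/def2-TZVP//B3LYP-D3(BJ)/def2-SVP in the gas phase. The climb is a 28.8 kcal/mol barrier in electronic energy above the minimum at the reactant end of the path at ωB97M-V/def2-TZVP//B3LYP-D3(BJ)/def2-SVP in the gas phase.

B: How does that stand against the level of the geometry?

A: Set against B3LYP-D3(BJ)/def2-SVP, ωB97M-V/def2-TZVP//B3LYP-D3(BJ)/def2-SVP moves the barrier, counted from the minimum at the reactant end of the path, by 0.9 kcal/mol, which counts as about the same, both in electronic energy in the gas phase.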